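The bonds to be made in `[CH2:3]=[NH+:8][CH2-:9].CC[C:6]#[CH:7]>>CC[C:6]1=[CH:7][CH2:3][NH:8][CH2:9]1` are C3-C7 and C9-C6; no pair of atoms joined on the left is parted on the right. The step drawn here, read from left to right, is a 1,3-dipolar cycloaddition of an azomethine ylide to an alkyne. The ylide `[CH2:3]=[NH+:8][CH2-:9]` is a chain of three atoms: C3, a methylene carbon, is double-bonded to N8, which carries one hydrogen and a formal positive charge, and N8 is single-bonded to C9, a methylene carbon with a formal negative charge. The alkyne `CC[C:6]#[CH:7]` has its triple bond between C7 and C6; C7 bears one hydrogen and C6 an ethyl group. The product `CC[C:6]1=[CH:7][CH2:3][NH:8][CH2:9]1` has no formal charge on any atom and holds a five-membered ring of C6, C7, C3, N8 and C9. In this ring, C3-N8 drops to a single bond and C7-C6 drops to a double bond. Reaction energies are differences between the separate, relaxed molecules of the two sides; the comparison is of electronic energies in the gas phase; the two levels differ in how the energy is computed, not in the structures: the geometries are those of B3LYP-D3(BJ)/def2-SVP. From M06-2X/def2-TZVP to ωB97M-V/def2-TZVP this step's reaction energy goes from -82.5 kcal/mol to -86.5 kcal/mol, a shift of -4.0 kcal/mol. Among the 482 steps counted for this class, shifts run from -6.7 kcal/mol to -4.3 kcal/mol in eight cases of ten, with a median of -5.5 kcal/mol; this step is among those counted and lies over that span. Given a further step of the class, its reaction energy at M06-2X/def2-TZVP less 5.5 kcal/mol stands for the one at ωB97M-V/def2-TZVP; 1.2 kcal/mol is the margin, that span's farthest reach from its median; such a margin covers the move from one level to the other and says nothing of the error left at the second. For this step the rule yields -82.5 kcal/mol less 5.5 kcal/mol, that is -88.0 kcal/mol; the calculation at ωB97M-V/def2-TZVP has -86.5 kcal/mol; the difference, 1.5 kcal/mol, is outside the margin.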